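`Brc1ccc([C@H:4]([CH2:8][CH:3]=[CH2:2])[CH:6]=[CH2:9])cc1`

A: C4 carries a bromophenyl ring, one hydrogen, a vinyl group through C6 and an allyl chain through C8. The bromine stands para to C4 on the ring. The step as drawn is `Brc1ccc([C@H:4]([CH2:8][CH:3]=[CH2:2])[CH:6]=[CH2:9])cc1>>Brc1ccc(/[CH:4]=[CH:6]/[CH2:9][CH2:2][CH:3]=[CH2:8])cc1`. The step drawn here, read from left to right, is a Cope rearrangement.

B: Which bonds change?

A: C2-C9 forms and C8-C4 breaks. C3-C8 rises to a double bond, C4-C6 rises to a double bond, C2-C3 drops to a single bond and C6-C9 drops to a single bond. At the saddle point the reacting atoms form a ring of six atoms, a chair.

B: What would one expect from the structures alone?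

A: The forecaster reasoned that conjugation of the new C4-C6 double bond with the ring would be the main driving force. It expected the trans geometry of that bond to add a little stabilization. The forecaster concluded that the step should run clearly downhill.

B: And the climb?

A: The forecaster reasoned that the aryl group should stabilize the partial radical character developing at C4. It expected conjugation with the ring to begin at the transition state. It judged that the barrier should be somewhat reduced by that group.

B: What does the calculation say?

A: The level is ωB97M-V/def2-TZVP//B3LYP-D3(BJ)/def2-SVP in the gas phase, the energies are given in electronic energy and a barrier is counted from the reactant at its lowest located minimum, unless something else is named. The calculation gives a barrier of 35.5 kcal/mol in electronic energy above the reactant at its lowest located minimum at ωB97M-V/def2-TZVP//B3LYP-D3(BJ)/def2-SVP in the gas phase. The blind forecast of 30.0 kcal/mol for the barrier in electronic energy above the reactant at its lowest located minimum at ωB97M-V/def2-TZVP//B3LYP-D3(BJ)/def2-SVP in the gas phase lies 5.5 kcal/mol under the calculated value.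

B: That was electronic energy. What comes next?

A: With zero-point energy included, the step has a barrier of 34.8 kcal/mol in electronic energy with zero-point energy above the reactant at its lowest located minimum at ωB97M-V/def2-TZVP//B3LYP-D3(BJ)/def2-SVP in the gas phase.

B: And the enthalpy of activation?

A: It is the heat taken up at constant pressure on the way to the saddle point. For this step the calculation reports a barrier of 34.1 kcal/mol in enthalpy above the reactant at its lowest located minimum at ωB97M-V/def2-TZVP//B3LYP-D3(BJ)/def2-SVP in the gas phase.

B: Free energy?

A: The harmonic treatment yields a barrier of 36.5 kcal/mol in free energy (harmonic, 1 atm) above the reactant at its lowest located minimum at ωB97M-V/def2-TZVP//B3LYP-D3(BJ)/def2-SVP in the gas phase. The treatment of the low modes brings a barrier of 35.9 kcal/mol in free energy (low modes after Grimme, 1 atm) above the reactant at its lowest located minimum at ωB97M-V/def2-TZVP//B3LYP-D3(BJ)/def2-SVP in the gas phase.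

B: And the standard state?

A: Moving to the other one, the harmonic treatment yields a barrier of 36.5 kcal/mol in free energy (harmonic, 1 M) above the reactant at its lowest located minimum at ωB97M-V/def2-TZVP//B3LYP-D3(BJ)/def2-SVP in the gas phase. The Grimme treatment yields a barrier of 35.9 kcal/mol in free energy (low modes after Grimme, 1 M) above the reactant at its lowest located minimum at ωB97M-V/def2-TZVP//B3LYP-D3(BJ)/def2-SVP in the gas phase.

B: Is there another starting point for the count?

A: The path has its own starting point, and from there the calculation has a barrier of 34.8 kcal/mol in electronic energy above the minimum at the reactant end of the path at ωB97M-V/def2-TZVP//B3LYP-D3(BJ)/def2-SVP in the gas phase.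

B: Where does the step lead?

A: The calculation shows a reaction energy that comes to -3.8 kcal/mol in electronic energy between the minima at the two ends of the path at ωB97M-V/def2-TZVP//B3LYP-D3(BJ)/def2-SVP in the gas phase. The step also has a reaction energy that comes to -6.2 kcal/mol in electronic energy between the minima at the two ends of the path at B3LYP-D3(BJ)/def2-SVP in the gas phase. It also has a reaction energy that comes to -3.3 kcal/mol in electronic energy between the reactant and the product, each at its lowest located minimum at ωB97M-V/def2-TZVP//B3LYP-D3(BJ)/def2-SVP in the gas phase. On the energy of the whole step, the blind forecast of -7.0 kcal/mol for the reaction energy in electronic energy between the reactant and the product, each at its lowest located minimum at ωB97M-V/def2-TZVP//B3LYP-D3(BJ)/def2-SVP in the gas phase lies 3.7 kcal/mol under the calculated value.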